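The reactant `C#[C:6][C:2]#[N:3]` is a short chain. An ethynyl group ends in C6, and C6 carries a cyano group through the carbon C2, which is triply bonded to N3. In the product `C#[C:6][N+:3]#[C-:2]` the same ethynyl carbon is attached to N3, the nitrogen bears a formal positive charge, and C2 has become a terminal carbon with a formal negative charge.

Which bonds must change? C6-N3 forms. C6-C2 breaks. The three reacting atoms make up a ring of three atoms at the transition state, and the terminal carbon of the ethynyl group with its hydrogen takes no part.

What would one expect from the structures alone? The forecaster reasoned that the ethynyl group would simply shift from one end of the cyano group to the other. It expected a bridged arrangement with C6 bound partly to both ends, so the path should run in one stage with no intermediate.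

On the height of the climb, the forecaster argued that the migrating carbon has no lone pair that could support the bridge. It reasoned that the cost should come close to that of breaking a strong carbon-carbon bond, with only partial repayment expected from the incipient bond to nitrogen.

On the place of the transition state, the forecaster judged that the product would be the less stable isomer, so the transition state should be late. It expected C6 to leave C2 largely before the bond to N3 develops, so that the breaking bond would change before the forming one.

Two conventions are needed for following the path. For energies, unless something else is named, an energy here is an electronic energy at B3LYP-D3(BJ)/def2-SVP in the gas phase, and a barrier is counted from the minimum at the reactant end of the path. For the bonds, the bond orders are of Wiberg's kind, in the IAO basis and the charges are IAO charges.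

Where do the three atoms stand at the start of the stretch? The thing to look at is the distance from C6 to each end of the cyano group: 1% into the stretch of the path in which the bonds change, the electronic energy at B3LYP-D3(BJ)/def2-SVP in the gas phase stands at 49.5 kcal/mol above the minimum at the reactant end of the path; C6-N3 is 2.07 Å long (bond order 0.07), C6-C2 is 1.42 Å long (1.10).

How high is the top? The calculation gives a barrier of 66.8 kcal/mol in electronic energy above the minimum at the reactant end of the path at B3LYP-D3(BJ)/def2-SVP in the gas phase. A second treatment of the same geometries gives a barrier of 62.7 kcal/mol in electronic energy above the minimum at the reactant end of the path at ωB97M-V/def2-TZVP//B3LYP-D3(BJ)/def2-SVP in the gas phase. On the height, the blind forecast of 60.0 kcal/mol for the barrier in electronic energy above the minimum at the reactant end of the path at B3LYP-D3(BJ)/def2-SVP in the gas phase came out 6.8 kcal/mol too low.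

Where on the stretch does that top lie? By the calculation, the transition state comes at 33% of the stretch of the path in which the bonds change. On its position, the blind forecast that the transition state would be late does not hold: judged by how far the bond changes have come, the transition state is early.

What does the triangle look like beyond the top? The same two distances from C6 are the ones to watch, now with the bond orders beside them: 74% into the stretch of the path in which the bonds change, the electronic energy at B3LYP-D3(BJ)/def2-SVP in the gas phase stands at 58.1 kcal/mol above the minimum at the reactant end of the path; C6-N3 is 1.39 Å long (bond order 0.99), C6-C2 is 1.89 Å long (0.25).

Do the two bonds change one after the other? The calculation marks each bond by its midpoint: C6-N3 reaches half of its change at 39% of the stretch of the path in which the bonds change, and C6-C2 reaches half of its change at 51% of that stretch. On the sequence, the blind forecast that C6-C2 would change before C6-N3 along the path has the numbers leaning against it: they put C6-N3 ahead, though not by enough on every measure for a firm call.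

Is there any pause between the two ends of the path? On its shape, the forecast that the path would run in one stage holds: along the path the bonds change in one stage.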